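Notes to self on the proton shift in `C=C(CO)NC`, forecast against calculation.

What the forecaster could see: the two drawn structures, the list of bonds that change, and the method. What it could see nothing of: any energy, any length, any bond order. The reaction is `C=[C:4]([NH:1]C)[CH2:3]O>>C=[C:4]([NH2+:1]C)[CH-:3]O`. Reading the drawing: H3 sits on C3, the carbon that also carries the hydroxyl group. N1 carries a methyl group and one hydrogen of its own. C3 and N1 are both attached to C4, the substituted carbon of the terminal double bond. C3-H3 breaks and N1-H3 forms, so the reacting atoms N1, H3, C3 and C4 make a ring of four. The product `C=[C:4]([CH-:3]O)[NH2+:1]C` is drawn with a positive formal charge on N1 and a negative one on C3, with only C4 between them.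

Now the forecaster's line of thought. The forecaster reasoned that a hydrogen passing over a ring of four atoms would find the breaking and forming bonds poorly aligned. It thought that the lone pair on N1 would be partly shared with the double bond, so that N1 should be only a moderately good place for a proton. The forecaster judged that C3 would be weakly acidic, since the hydroxyl group should do little for a carbanion. It reasoned that conjugation through C4 would help less once N1 became an ammonium centre. With charges of both signs and no solvent around them, the product was expected to lie far above the neutral reactant. From this the forecaster concluded that the transition state should sit close to the product in structure and in energy. It therefore expected a very high barrier and a late saddle point. In the forecaster's view the bond from C3 to H3 would already be stretched well past its normal length, and the hydrogen should stand closer to nitrogen than to carbon.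

Then the calculation, geometry to begin with. The reactant end of the path has C3-H3 at 1.10 Å at the reactant end of the path, and on the other side the calculation gives N1-H3 at 1.04 Å at the product end of the path. Between them the saddle point shows lengths of 1.21 Å for N1-H3 and 1.66 Å for C3-H3 at the transition state. It carries a single imaginary frequency of 1462i cm-1. On the course of the path, the path has a single stage, and along the path C3-H3 and N1-H3 change together.

A word on definitions for what comes next: by bond order is meant the Wiberg bond order in the IAO basis, by charge the IAO charge, at B3LYP-D3(BJ)/def2-SVP. The calculation gives N1-H3 with a bond order of 0.53 at the transition state and C3-H3 with a bond order of 0.29. For the pair as a whole, the two forming and breaking bonds have made 68% of their change in bond order on average. The two bonds to C4 are drawn single on both sides, and for them the calculation gives C3-C4 with a bond order of 1.15 and N1-C4 with a bond order of 0.90. Charges tell where the electrons go. The calculation gives C3 with a charge of -0.04 e at the reactant end of the path and then C3 with a charge of -0.27 e at the transition state. For the travelling hydrogen it gives H3 with a charge of 0.14 e at the reactant end of the path and H3 with a charge of 0.26 e at the transition state.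

Energies now, with the convention stated once: barriers are counted from the minimum at the reactant end of the path; unless something else is named they are given in electronic energy, in the gas phase, at ωB97M-V/def2-TZVP//B3LYP-D3(BJ)/def2-SVP. For the climb the calculation gives a barrier of 80.2 kcal/mol in electronic energy above the minimum at the reactant end of the path at ωB97M-V/def2-TZVP//B3LYP-D3(BJ)/def2-SVP in the gas phase. For the step from end to end it gives a reaction energy of 62.4 kcal/mol in electronic energy between the minima at the two ends of the path at ωB97M-V/def2-TZVP//B3LYP-D3(BJ)/def2-SVP in the gas phase.

Verdicts, item by item. On where the saddle point lies: the blind forecast that the transition state would be late holds: the saddle point is late. On the forming bond: the blind forecast of 1.22 Å for N1-H3 at the transition state came out 0.01 Å too long, which counts as a hit. On the breaking bond: the forecast of 1.55 Å for C3-H3 came out 0.11 Å too short, which counts as a hit. On the height: the blind forecast of 54.0 kcal/mol for the barrier in electronic energy above the minimum at the reactant end of the path at ωB97M-V/def2-TZVP//B3LYP-D3(BJ)/def2-SVP in the gas phase came out 26.2 kcal/mol too low.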